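In the nitrile sulfide `COC([C:4]#[N+:5][S-:1])OC`, the reacting atoms run C4, N5, S1: C4 carries the dimethoxymethyl group, N5 bears a formal positive charge and the terminal S1 a formal negative one. The partner `[CH2:6]=[CH:2]SC` is methyl vinyl sulfide, and its double bond C2-C6 has two different ends. C2 carries the methylthio group and one hydrogen, while C6 is a bare methylene end.

Two orientations are open to this pair. On the substituted carbon at carbon path, `COC(OC)[C:4]#[N+:5][S-:1].CS[CH:2]=[CH2:6]>>COC(OC)[C:4]1=[N:5][S:1][CH2:6][C@H:2]1SC`, C4-C2 and S1-C6 form, and the methylthio group ends up on the ring carbon bonded to C4. On the substituted carbon at sulfur path, `COC(OC)[C:4]#[N+:5][S-:1].CS[CH:2]=[CH2:6]>>COC(OC)[C:4]1=[N:5][S:1][C@@H:2](SC)[CH2:6]1`, C4-C6 and S1-C2 form, and the methylthio group ends up on the ring carbon bonded to S1. In both, C2-C6 drops to a single bond, and C4-N5 is drawn as a double bond in the product. Each product holds a five-membered ring.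

The forecaster reasoned that the methylthio group would make the alkene electron-rich. It reasoned that the filled orbital of the alkene should therefore interact with the empty orbital of the nitrile sulfide. The largest lobe of the filled orbital was expected on C6, and the largest lobe of the empty orbital was expected on C4. The forecaster reasoned that matching these lobes would pair C4 with C6 and send C2 to S1. The forecaster argued that a C4-C2 bond would bring the dimethoxymethyl group next to the carbon bearing the methylthio group. The forecaster expected that the substituted carbon at sulfur path would have the lower barrier.

Barriers are counted from the separated molecules; unless something else is named they are given in electronic energy, in the gas phase, at ωB97M-V/def2-TZVP//B3LYP-D3(BJ)/def2-SVP. For the two barriers themselves, the blind forecast that the substituted carbon at sulfur path would have the lower barrier does not hold: the barrier in electronic energy above the separated molecules at ωB97M-V/def2-TZVP//B3LYP-D3(BJ)/def2-SVP in the gas phase on the substituted carbon at sulfur path, 7.7 kcal/mol, and that on the substituted carbon at carbon path, 7.9 kcal/mol, are about the same. Set side by side, the barrier in electronic energy above the separated molecules at ωB97M-V/def2-TZVP//B3LYP-D3(BJ)/def2-SVP in the gas phase of the substituted carbon at carbon path and that of the substituted carbon at sulfur path lie 0.2 kcal/mol apart, which counts as about the same. The substituted carbon at sulfur path and the substituted carbon at carbon path lie too close to name a winner.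

The next question is how the two transition states compare in their bond changes and charges. By bond order is meant the Wiberg bond order in the IAO basis, by charge the IAO charge, at B3LYP-D3(BJ)/def2-SVP. The transition state is early in both paths. The two paths are about the same in the mean share of their change in bond order that the two forming bonds have made and the charge on C4, all at the transition state. The paths part on synchronicity: the synchronicity at the transition state of the substituted carbon at sulfur path, 0.70, is smaller than that at the transition state of the substituted carbon at carbon path, 0.94. For the pair of forming bonds, at the transition state of the substituted carbon at sulfur path, C4-C6 is further along than S1-C2.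

Charge offers a second contrast, at the sulfur terminus of the nitrile sulfide: the charge on S1 at the transition state of the substituted carbon at carbon path, 0.00 e, is more positive than that at the transition state of the substituted carbon at sulfur path, -0.07 e. The two alkene atoms carry charge as well, with C2 with a charge of -0.26 e at the transition state of the substituted carbon at carbon path next to C6 with a charge of -0.29 e. The rival path has C2 with a charge of -0.24 e at the transition state of the substituted carbon at sulfur path next to C6 with a charge of -0.33 e.

Turning to the products, the reaction energy in electronic energy between the separate, relaxed molecules of the two sides at ωB97M-V/def2-TZVP//B3LYP-D3(BJ)/def2-SVP in the gas phase on the substituted carbon at sulfur path, -56.0 kcal/mol, is lower than that on the substituted carbon at carbon path, -54.1 kcal/mol. A second pair of barrier figures stands beside the first. The barrier in electronic energy above the separated molecules at B3LYP-D3(BJ)/def2-SVP in the gas phase on the substituted carbon at carbon path, 2.0 kcal/mol, is higher than that on the substituted carbon at sulfur path, 0.0 kcal/mol.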